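In `CCS[C@H]1C[C@@H:8]2[N:4]=[N:9][C@H:1]1[CH:2]=[N:5]2>>CCS[C@H]1C[CH:8]=[N:5][CH:2]=[CH:1]1.[N:9]#[N:4]`, the two bridgehead carbons C1 and C8 are tied together by three bridges of two atoms each. One bridge is the nitrogen-nitrogen double bond N9-N4. A second is the carbon-nitrogen double bond between C2 and N5. The third is a methylene next to C8 and a ring carbon next to C1, and that ring carbon carries the ethylthio group, one atom away from the bridgehead. To reach the right side of the drawing, C1-N9 and N4-C8 break and dinitrogen leaves. C1-C2 rises to a double bond, C8-N5 rises to a double bond, N9-N4 rises to a triple bond and N5-C2 drops to a single bond. What remains is a ring of six atoms holding one nitrogen.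

The step drawn here, read from left to right, is a retro-Diels-Alder loss of dinitrogen from the bridged adduct of an azine and an alkene or allene.

The forecaster reasoned that carbon-nitrogen single bonds next to a nitrogen-nitrogen double bond would be weak. It thought the bicyclic frame would hold the bridgeheads in the right geometry for the break. It also expected the carbon-nitrogen double bond in the ring to ease the climb somewhat by letting the new pi system spread early along the path. The forecaster expected the stability of dinitrogen and the new conjugated unit to pull the reaction downhill.

Now for the height of the climb. What follows is electronic energy at ωB97M-V/def2-TZVP on geometries from B3LYP-D3(BJ)/def2-SVP in the gas phase, with each barrier counted from the reactant at its lowest located minimum, wherever nothing else is named. The loss of dinitrogen faces a barrier that comes to 11.3 kcal/mol in electronic energy above the reactant at its lowest located minimum at ωB97M-V/def2-TZVP//B3LYP-D3(BJ)/def2-SVP in the gas phase. The blind forecast of 22.0 kcal/mol for the barrier in electronic energy above the reactant at its lowest located minimum at ωB97M-V/def2-TZVP//B3LYP-D3(BJ)/def2-SVP in the gas phase came out 10.7 kcal/mol too high.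

That figure is the bare electronic one, and a chemist can quote others for the same saddle point. Zero-point energy brings us to a barrier that comes to 9.5 kcal/mol in electronic energy with zero-point energy above the reactant at its lowest located minimum at ωB97M-V/def2-TZVP//B3LYP-D3(BJ)/def2-SVP in the gas phase. Enthalpy gives a barrier that comes to 9.6 kcal/mol in enthalpy above the reactant at its lowest located minimum at ωB97M-V/def2-TZVP//B3LYP-D3(BJ)/def2-SVP in the gas phase.

The free energy of activation is the gap in free energy between the reactant and the saddle point, the quantity that sets the rate of a step. The calculation shows a barrier that comes to 10.0 kcal/mol in free energy (harmonic, 1 atm) above the reactant at its lowest located minimum at ωB97M-V/def2-TZVP//B3LYP-D3(BJ)/def2-SVP in the gas phase. Changing the standard state gives a barrier that comes to 10.0 kcal/mol in free energy (harmonic, 1 M) above the reactant at its lowest located minimum at ωB97M-V/def2-TZVP//B3LYP-D3(BJ)/def2-SVP in the gas phase. A separate treatment of the low modes gives a barrier that comes to 9.6 kcal/mol in free energy (low modes after Grimme, 1 atm) above the reactant at its lowest located minimum at ωB97M-V/def2-TZVP//B3LYP-D3(BJ)/def2-SVP in the gas phase. The same change of standard state then gives a barrier that comes to 9.6 kcal/mol in free energy (low modes after Grimme, 1 M) above the reactant at its lowest located minimum at ωB97M-V/def2-TZVP//B3LYP-D3(BJ)/def2-SVP in the gas phase.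

The method is the next thing to vary. On the geometries optimised at B3LYP-D3(BJ)/def2-SVP, the saddle point's and those of the minima on both sides, the barrier in electronic energy above the reactant at its lowest located minimum in the gas phase comes to 7.4 kcal/mol at B3LYP-D3(BJ)/def2-SVP, 6.5 kcal/mol at B3LYP-D3(BJ)/def2-TZVP, 10.5 kcal/mol at PBE0-D3(BJ)/def2-TZVP, 11.1 kcal/mol at ωB97X-D/def2-TZVP and 11.3 kcal/mol at ωB97M-V/def2-TZVP. Start with the basis set: set against B3LYP-D3(BJ)/def2-SVP, B3LYP-D3(BJ)/def2-TZVP//B3LYP-D3(BJ)/def2-SVP moves the barrier, counted from the reactant at its lowest located minimum, by 0.9 kcal/mol: the two values count as about the same; both barriers are in electronic energy in the gas phase. Changing the functional as well, set against B3LYP-D3(BJ)/def2-SVP, PBE0-D3(BJ)/def2-TZVP//B3LYP-D3(BJ)/def2-SVP raises the barrier, counted from the reactant at its lowest located minimum, by 3.1 kcal/mol; both barriers are in electronic energy in the gas phase. In the same comparison, set against B3LYP-D3(BJ)/def2-SVP, ωB97X-D/def2-TZVP//B3LYP-D3(BJ)/def2-SVP raises the barrier, counted from the reactant at its lowest located minimum, by 3.7 kcal/mol; both barriers are in electronic energy in the gas phase.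

Where does the step lead? The path ends with a reaction energy that comes to -36.9 kcal/mol in electronic energy between the minima at the two ends of the path at ωB97M-V/def2-TZVP//B3LYP-D3(BJ)/def2-SVP in the gas phase. The geometry's own method shows a reaction energy that comes to -35.6 kcal/mol in electronic energy between the minima at the two ends of the path at B3LYP-D3(BJ)/def2-SVP in the gas phase. The separated products show a reaction energy that comes to -34.8 kcal/mol in electronic energy between the separate, relaxed molecules of the two sides at ωB97M-V/def2-TZVP//B3LYP-D3(BJ)/def2-SVP in the gas phase. As for the overall change, the blind forecast of -55.0 kcal/mol for the reaction energy in electronic energy between the separate, relaxed molecules of the two sides at ωB97M-V/def2-TZVP//B3LYP-D3(BJ)/def2-SVP in the gas phase came out 20.2 kcal/mol too low.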